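Begin at the reactant end of the path and trust only what is drawn: `C[C:6]#[N+:1][CH-:9][C:2](CC#N)=[CH2:7]>>C[C:6]1=[N:1][CH:9]=[C:2](CC#N)[CH2:7]1`. On the left, C6 carries a methyl group and a triple bond to N1. N1 bears the formal positive charge and is bonded to C9, which bears the formal negative charge. C9 is bonded to C2, C2 carries the cyanomethyl side chain, and a double bond joins C2 to the methylene end C7. So the atoms run in a chain C6, N1, C9, C2, C7, with C6 and C7 at its two ends.

As drawn, from left to right, this step is a 1,5-electrocyclisation of a C-vinyl nitrile ylide.

The product as drawn holds a five-membered ring. For the bonds, the charges are IAO charges and the bond orders are of Wiberg's kind, in the IAO basis. One bond forms in the drawing, C6-C7. C2-C7 drops to a single bond, and C9-C2 rises to a double bond. C6-N1 is drawn triple on the left and double on the right. Both formal charges are gone on the right. C9 carries one hydrogen on both sides of the arrow, and the cyano group stands on both sides as well.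

A drawing shows two ends and leaves the way between them open. Heights need a convention: what follows is electronic energy at B3LYP-D3(BJ)/def2-SVP in the gas phase wherever nothing else is named, with each barrier counted from the minimum at the reactant end of the path.

Where does the transition state lie? The transition state lies at 33% of the stretch of the path in which the bonds change. And at that summit, how far apart are C6 and C7? At 33% of the stretch of the path in which the bonds change the electronic energy at B3LYP-D3(BJ)/def2-SVP in the gas phase is 13.3 kcal/mol above the minimum at the reactant end of the path, with C6-C7 at 2.45 Å (bond order 0.32).

How high, then, is the barrier? The climb comes out as a barrier of 13.3 kcal/mol in electronic energy above the minimum at the reactant end of the path at B3LYP-D3(BJ)/def2-SVP in the gas phase. Beside it stands a barrier of 10.7 kcal/mol in electronic energy above the minimum at the reactant end of the path at ωB97M-V/def2-TZVP//B3LYP-D3(BJ)/def2-SVP in the gas phase.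

Is that saddle point early or late? Judged by how far the bond change has come at the transition state, 25% (under 40% early, over 60% late), the transition state is early; the per cent of the stretch says where it lies on the way, which is another measure. The path runs in one stage.

Now take C6-C7 alone: where on the path does it pass the middle of its change? C6-C7 is half changed at 52% of the stretch of the path in which the bonds change.

And what remains of the gap between C6 and C7 toward the close of the stretch? At 97% of the stretch of the path in which the bonds change the electronic energy at B3LYP-D3(BJ)/def2-SVP in the gas phase is 27.2 kcal/mol below the minimum at the reactant end of the path, with C6-C7 at 1.68 Å (bond order 0.95). At 97% of that stretch the path is not yet at its end: the energy there lies 14.8 kcal/mol above the minimum at the product end of the path. The path as a whole has a reaction energy in electronic energy between the minima at the two ends of the path at B3LYP-D3(BJ)/def2-SVP in the gas phase that comes to -42.0 kcal/mol. B3LYP-D3(BJ)/def2-SVP puts this step's reaction energy too high: on the same geometries ωB97M-V/def2-TZVP gives -51.0 kcal/mol.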